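A trifluoromethyl group and an aryl ring sit on the same ring carbon of the reactant, as the reaction drawn here shows: `CC(=O)c1ccc([C@:5]2(C(F)(F)F)[CH2:3][C:7](=O)[O:2]2)cc1>>CC(=O)c1ccc([C:5](C(F)(F)F)=[CH2:3])cc1.O=[C:7]=[O:2]`. As drawn, from left to right, this step is a loss of carbon dioxide from a beta-lactone ([2+2] cycloreversion to an alkene).

The reactant holds a four-membered lactone ring built from C5, C3, C7 and O2. C5 carries no hydrogen: its four bonds go to O2, to C3, to the carbon of the trifluoromethyl group and to the aryl ring. These four different partners make C5 the one stereocentre of the molecule, and the drawn structure marks it. The aryl ring is a benzene ring with an acetyl group at the position opposite C5, and that ketone stands unchanged on both sides of the arrow. C3 is a methylene group lying between C5 and C7. C7 is the carbonyl carbon of the lactone, with a double bond to its oxygen outside the ring and single bonds to C3 and O2. O2 is the ring oxygen, the link between C7 and C5.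

Two ring bonds break, C3-C7 and C5-O2, and they lie opposite each other in the ring. The other two ring bonds change as well: C3-C5 rises to a double bond, and O2-C7 rises to a double bond. C3 keeps both its hydrogens, and every species on both sides is neutral.

The product side holds two molecules. C3 is now the methylene end of a new carbon-carbon double bond, and C5 at its other end bears the trifluoromethyl group and the aryl ring. O2 and C7 leave as carbon dioxide, with C7 doubly bonded to both oxygens.

Counted from the reactant at its lowest located minimum: electronic energies, gas phase, geometries from B3LYP-D3(BJ)/def2-SVP throughout. The barrier of this step: 38.5 kcal/mol at B3LYP-D3(BJ)/def2-SVP; 35.5 kcal/mol at B3LYP-D3(BJ)/def2-TZVP; the move, -3.0 kcal/mol. Among the 167 steps of its class computed alike the median move is -3.1 kcal/mol; between -3.9 kcal/mol and -2.3 kcal/mol lie eight of ten: this step lies inside that span. A next step of this class computed alike: its barrier at B3LYP-D3(BJ)/def2-SVP plus the class's median, give or take 0.8 kcal/mol, is what to expect at B3LYP-D3(BJ)/def2-TZVP: it held in eight of ten or more of these steps. For this step the sum is 35.4 kcal/mol and the barrier at B3LYP-D3(BJ)/def2-TZVP 35.5 kcal/mol: 0.1 kcal/mol apart, within the allowance; without the median added the miss is 3.0 kcal/mol; this step is itself among the 167 steps counted. On the same geometries the more reliable ωB97M-V/def2-TZVP gives this step a barrier of 46.6 kcal/mol.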